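What could the forecaster see? The structures, the bonds that change, the level and the medium. What could it not see? Any number of the calculation. I start where it started, with the drawing: `O=[N+]([O-])c1ccc(-[c:6]2[o:5][c:1](=O)[s:8][n:2]2)s1>>O=[C:1]=[O:5].O=[N+]([O-])c1ccc([C:6]#[N+:2][S-:8])s1`. The step drawn here, read from left to right, is a loss of carbon dioxide from a 1,3,4-oxathiazol-2-one to a nitrile sulfide.

I read the ring first. It has five atoms: C1, O5, C6, N2 and S8. C1 carries the exocyclic oxygen and is bonded to O5 and S8. C6 carries the thiophene ring with its nitro group. S8 is bonded to N2, and N2 to C6. Two ring bonds break: C6-O5 and S8-C1. C1 leaves with both of its oxygens, and that is the carbon dioxide. C6, N2 and S8 stay on the thiophene ring as an open chain. I commit to that much and move on.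

Now its reasoning. The forecaster reasoned that a sulfur-carbon bond at a carbonyl carbon would be long and weak. It expected S8-C1 to stretch farthest, since sulfur is soft and polarizable. It expected C6-O5 to resist, since delocalization from the ring nitrogen and the aryl group should hold that bond. The forecaster judged that the nitro-bearing ring should conjugate with the forming carbon-nitrogen triple bond and lower the climb slightly. It reasoned that breaking two sigma bonds would still be dear, with only carbon dioxide and a reactive dipole as payoff. The forecaster concluded that one bond far along and one partly broken would make the transition state central.

I go to the calculation now, one bond at a time. I take the oxygen side of the ring. The optimised structure has C6-O5 at 1.36 Å at the reactant end of the path. Moving along the path, I come to C6-O5 at 2.01 Å at the transition state. The forecast of 1.95 Å for C6-O5 came out 0.06 Å too short, which counts as a hit.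

The sulfur side is next. The calculation starts from S8-C1 at 1.80 Å at the reactant end of the path. Moving along the path again, I come to S8-C1 at 2.25 Å at the transition state. The forecast of 2.45 Å for S8-C1 came out 0.20 Å too long.

Distances leave open how much bond remains at the saddle point. The bond orders are of Wiberg's kind, in the IAO basis and the charges are IAO charges, at B3LYP-D3(BJ)/def2-SVP. The bond order of S8-C1 at the transition state, 0.49, is larger than that of C6-O5, 0.29. Beside these two I note C6-N2 with a bond order of 2.17 at the transition state and C1-O5 with a bond order of 1.55.

The charges come next, atom by atom, each beside its value in the reactant. For the sulfur I set 0.37 e on S8 at the reactant end of the path beside 0.12 e on S8 at the transition state. For the carbon that ends up in carbon dioxide I set 0.37 e on C1 at the reactant end of the path beside 0.53 e on C1 at the transition state. For the ring oxygen I set -0.29 e on O5 at the reactant end of the path beside -0.42 e on O5 at the transition state.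

How far has each breaking bond come? C6-O5 has covered 72% of the way to its product bond order. S8-C1 has covered 53% of the way to its product bond order. The forecaster's guess that S8-C1 would stretch farthest while C6-O5 resisted does not hold: C6-O5 has come farther. Now the saddle point as a whole. On average the two breaking bonds stand at 63% of their change in bond order. The blind forecast that the transition state would be central does not hold: the transition state is late. As to the shape of the path, along the path the bonds change in one stage.

Only the energies remain. The level is PBE0-D3(BJ)/def2-TZVP//B3LYP-D3(BJ)/def2-SVP in the gas phase and the energies are given in free energy (harmonic, 1 M), unless something else is named; a barrier is counted from the minimum at the reactant end of the path. I look at the two ends of the path before the climb. The step carries an 11.0 kcal/mol reaction energy in free energy (harmonic, 1 M) between the minima at the two ends of the path at PBE0-D3(BJ)/def2-TZVP//B3LYP-D3(BJ)/def2-SVP in the gas phase.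

Does a continuum medium move the climb? Going from the gas phase to the SMD (solvation model based on density) continuum model of acetonitrile at B3LYP-D3(BJ)/def2-SVP, in electronic energy, moves the barrier, counted from the reactant at its lowest located minimum, by 0.2 kcal/mol, which counts as about the same. Going from the gas phase to the SMD (solvation model based on density) continuum model of toluene at B3LYP-D3(BJ)/def2-SVP, in electronic energy, moves the barrier, counted from the reactant at its lowest located minimum, by 0.3 kcal/mol, which counts as about the same.

My last question is how high the saddle point stands. With the saddle point and the minima on both sides kept as optimised at B3LYP-D3(BJ)/def2-SVP, the barrier in free energy (harmonic, 1 M) above the minimum at the reactant end of the path in the gas phase comes to 32.1 kcal/mol at B3LYP-D3(BJ)/def2-SVP, 37.8 kcal/mol at ωB97X-D/6-311+G(d,p), 39.8 kcal/mol at ωB97X-D/def2-SVP, 40.5 kcal/mol at ωB97X-D/def2-TZVP and 39.8 kcal/mol at PBE0-D3(BJ)/def2-TZVP. The blind forecast of 31.0 kcal/mol for the barrier in free energy (harmonic, 1 M) above the minimum at the reactant end of the path at PBE0-D3(BJ)/def2-TZVP//B3LYP-D3(BJ)/def2-SVP in the gas phase came out 8.8 kcal/mol too low.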